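`C[C:9]#[N+:7][C-:4](Cl)[CH:6]=[CH2:3]>>C[C:9]1=[N:7][C:4](Cl)=[CH:6][CH2:3]1`

`C[C:9]#[N+:7][C-:4](F)[CH:6]=[CH2:3]>>C[C:9]1=[N:7][C:4](F)=[CH:6][CH2:3]1`

Each of the two reactions drawn here, read from left to right, is a 1,5-electrocyclisation of a C-vinyl nitrile ylide.

A single atom separates the two structures: the chloro member carries chlorine on C4 where the fluoro member carries fluorine, and every other atom is the same. Each reactant is an open chain with formal charges: C9 bears a methyl group and a triple bond to N7, which holds the positive charge, and C4 holds the negative charge and bonds to the vinyl unit of C6 and C3. In both members one new bond forms, C9-C3, and no bond breaks. C4-C6 rises to a double bond, C6-C3 drops to a single bond, and the triple bond at N7 becomes a double bond. The halogen sits on neither end of the new bond: C4 lies two bonds from C9 through N7 and two bonds from C3 through C6. Each product is a neutral five-membered ring holding one nitrogen atom.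

At 1.0 kcal/mol or less a gap counts as too close to call; the numbers compared are electronic energies at B3LYP-D3(BJ)/def2-SVP; the energies in both media rest on the geometries optimised in the gas phase; either member's barrier starts from the reactant at its lowest located minimum. The chloro member comes to a barrier of 13.5 kcal/mol in the gas phase, the fluoro member to one of 11.6 kcal/mol: the two lie 1.9 kcal/mol apart, and the fluoro member has the lower barrier. The barriers in a conductor-like polarizable continuum model of toluene are 13.2 kcal/mol for the chloro member and 11.3 kcal/mol for the fluoro member; the gap is 1.9 kcal/mol, and the lower barrier is the fluoro member's. The change from the gas phase to the conductor-like model of toluene moves the chloro member's barrier by -0.3 kcal/mol and the fluoro member's by -0.3 kcal/mol; the gap, the fluoro member's barrier less the chloro member's, stays at -1.9 kcal/mol: unchanged to the tenth. For the 112 pairs counted in this class, which 98 reactions make up, a single barrier moves by a median of 0.1 kcal/mol, the gap of a pair by a median of 0.1 kcal/mol, signs left aside; eight of ten gaps stay within 0.3 kcal/mol; of the 57 pairs whose gap is called in the gas phase, the order in the conductor-like model of toluene is the same in 53, the reverse in none and too close to call in 4; the count takes in this pair too. When a further pair of the class is taken up, carry the gap over from the gas phase to the conductor-like model of toluene unchanged and allow 0.3 kcal/mol, which covers eight cases of ten; a barrier by itself moves by 0.1 kcal/mol in the median, no further than a gap (0.1 kcal/mol); these numbers are on the change of medium alone, not on how true the continuum model is. For this pair the gap's move is 0.0 kcal/mol: within the 0.3 kcal/mol that covers eight cases of ten; and the order stands: the lower barrier is the fluoro member's in the gas phase and in the conductor-like model of toluene.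

How often such an estimate holds was counted on some computed cases of the class; for further cases it may hold less often.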